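`FC(F)(F)[C:9]1=[C:8](c2ccccc2)[CH2:3][C:7](=[O:6])[CH2:4]1>>[O+:6]#[C-:7].FC(F)(F)[C:9]([C:8](c1ccccc1)=[CH2:3])=[CH2:4]`

`COC(=O)[C:9]1=[C:8](c2ccccc2)[CH2:3][C:7](=[O:6])[CH2:4]1>>COC(=O)[C:9]([C:8](c1ccccc1)=[CH2:3])=[CH2:4].[C-:7]#[O+:6]`

Read from left to right, both reactions drawn here are of one class: each is a cheletropic loss of carbon monoxide from a cyclic ketone to a diene.

Strip off one group and you are looking at the same starting material twice, with the same ketone, the same phenyl group and the same ring. Each molecule is a five-membered ring ketone with one carbon-carbon double bond in the ring. Walking round from the carbonyl carbon C7, which carries O6, you pass the methylene carbon C3, then C8, then C9, then the methylene carbon C4, and C4 is bonded back to C7. C8 and C9 are the two carbons of the ring double bond, and C8 carries the phenyl group.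

In both reactions two bonds break, C3-C7 and C4-C7, the two ring bonds to the carbonyl carbon. No new bond joins atoms that were apart. C3-C8 rises to a double bond, C4-C9 rises to a double bond, and C8-C9 drops to a single bond. C7 and O6 leave as carbon monoxide, drawn with a triple bond between them. The other product is an open-chain diene, with C3 and C4 as its methylene ends and C8 and C9 in the middle.

The group that changes sits on C9: a trifluoromethyl group in the trifluoromethyl member, a methyl ester in the methoxycarbonyl member. C9 belongs to neither breaking bond. It is the direct neighbour of C4, which loses its bond to C7, and it is one of the two carbons of the ring double bond.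

The zero of both barriers is the reactant at its lowest located minimum; gaps of 1.0 kcal/mol or less are left uncalled; all barriers here are electronic energies in the gas phase; both levels use one set of geometries, optimised at B3LYP-D3(BJ)/def2-SVP.

The barriers at B3LYP-D3(BJ)/def2-SVP are 55.6 kcal/mol for the trifluoromethyl member and 54.4 kcal/mol for the methoxycarbonyl member; between the two lies a gap of 1.2 kcal/mol, the methoxycarbonyl member being the lower.

At ωB97M-V/def2-TZVP the calculation gives 56.7 kcal/mol for the trifluoromethyl member and 55.0 kcal/mol for the methoxycarbonyl member: the methoxycarbonyl member has the lower barrier, by 1.7 kcal/mol.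

With the change of level the trifluoromethyl member's barrier moves by +1.1 kcal/mol and the methoxycarbonyl member's by +0.6 kcal/mol; with its sign, as the methoxycarbonyl member's barrier less the trifluoromethyl member's, the gap reads -1.2 kcal/mol and then -1.7 kcal/mol: a move of 0.5 kcal/mol.

Taking the counted pairs of the class together, 320 pairs of 264 reactions, the sizes of the moves have these medians: 2.5 kcal/mol for a barrier, 0.4 kcal/mol for a gap; for eight of ten gaps the move is 0.8 kcal/mol or less; 131 of the pairs have a gap that is called at B3LYP-D3(BJ)/def2-SVP: at ωB97M-V/def2-TZVP the order is kept in 107 of these, turned round in none and too close to call in 24; this pair is one of those counted.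

Should a further pair of this class come up, what the gap is at B3LYP-D3(BJ)/def2-SVP serves as the estimate at ωB97M-V/def2-TZVP, and eight of ten stay within 0.8 kcal/mol of that; the barriers themselves move at least twice as far: 2.5 kcal/mol in the median against 0.4 kcal/mol; these numbers leave aside how near either level comes to the truth.

With 0.5 kcal/mol, the move of this pair's gap lies within the allowance of 0.8 kcal/mol; the order of the two holds, with the methoxycarbonyl member the lower at B3LYP-D3(BJ)/def2-SVP as at ωB97M-V/def2-TZVP.

How often such an estimate holds was counted on some computed cases of the class; for further cases it may hold less often.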